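Notes to self on a retro-ene type fragmentation. What the forecaster could see: the structures, the list of bonds that change, the method and the medium. What it could not see: any energy, any length, any bond order from the calculation.

The step as drawn is `C1C[C:2]1([OH:9])[CH2:1][C:7]#[N:5]>>[NH:5]=[C:7]=[CH2:1].C1C[C:2]1=[O:9]`. The reactant `[N:5]#[C:7][CH2:1][C:2]1([OH:9])CC1` carries a hydroxyl group and a cyanomethyl arm on one carbon of a three-membered ring, C2. H9 leaves the oxygen and goes to the nitrile nitrogen, which means that O9-H9 breaks and N5-H9 forms. C2-C1 breaks, and the molecule falls into two fragments, `[CH2:1]=[C:7]=[NH:5]` and `[O:9]=[C:2]1CC1`. O9-C2 rises to a double bond, C1-C7 rises to a double bond, and the triple bond of the cyano group goes to a double bond in the drawing. The reacting atoms N5, H9, O9, C2, C1 and C7 close a ring of six at the transition state.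

Now the forecast. The forecaster reasoned that both fragments should be poorer in energy than the reactant. It thought that a carbonyl carbon inside a three-membered ring would be costly, and that the cumulated imine would be a bad trade for the nitrile. It reasoned that the nitrile nitrogen would be a reluctant taker of the hydrogen. The forecaster concluded that the reaction should cost energy, and that the transition state should therefore look like the products. The forecaster expected a neutral fragmentation of this kind to get no help from charge, so the barrier should lie above those of ordinary retro-ene reactions of simple homoallylic alcohols. For the hydrogen it expected a position past the midpoint, closer to N5 than to O9.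

Then the calculation. On geometry, the saddle point shows N5-H9 at 1.15 Å and O9-H9 at 1.41 Å and C2-C1 at 2.24 Å at the transition state. For reference, the starting values are O9-H9 measuring 0.97 Å at the reactant end of the path and C2-C1 measuring 1.53 Å, and the finished bond to nitrogen appears as N5-H9 measuring 1.03 Å at the product end of the path. The saddle point has a single imaginary frequency of 710i cm-1, and O9-H9 makes up 66% of the stretching of the three forming and breaking bonds in the imaginary mode.

How far have the bonds come? A convention is needed here: the charges are IAO charges and the bond orders are of Wiberg's kind, in the IAO basis, at B3LYP-D3(BJ)/def2-SVP. With that settled, the three forming and breaking bonds have made 69% of their change in bond order on average at the transition state. Bond by bond, N5-H9 stands at 69% of its change in bond order, O9-H9 stands at 73% of its change in bond order, and C2-C1 stands at 65% of its change in bond order. For the two bonds to hydrogen, O9-H9 and N5-H9 are about equally far along at the transition state. The calculation also gives a synchronicity of 0.97 at the transition state, and the path runs in one stage. The two bonds drawn as new double bonds show an O9-C2 bond order of 1.51 at the transition state and a C1-C7 bond order of 1.51.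

Charges, to check what moves with the hydrogen: the calculation gives a charge of 0.35 e on H9 at the reactant end of the path and a charge of 0.30 e on H9 at the transition state. On the methylene carbon it gives a charge of -0.29 e on C1 at the reactant end of the path and a charge of -0.40 e on C1 at the transition state.

Energies next, with the convention stated once: unless something else is named, an energy here is an electronic energy at ωB97M-V/def2-TZVP on geometries from B3LYP-D3(BJ)/def2-SVP in the gas phase, and a barrier is counted from the minimum at the reactant end of the path. The calculation gives a reaction energy of 45.5 kcal/mol in electronic energy between the minima at the two ends of the path at ωB97M-V/def2-TZVP//B3LYP-D3(BJ)/def2-SVP in the gas phase. For the climb it gives a 63.7 kcal/mol barrier in electronic energy above the minimum at the reactant end of the path at ωB97M-V/def2-TZVP//B3LYP-D3(BJ)/def2-SVP in the gas phase.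

Verdicts, item by item. On the barrier: the blind forecast of 48.0 kcal/mol for the barrier in electronic energy above the minimum at the reactant end of the path at ωB97M-V/def2-TZVP//B3LYP-D3(BJ)/def2-SVP in the gas phase came out 15.7 kcal/mol too low. On the bond to nitrogen: the blind forecast of 1.22 Å for N5-H9 at the transition state came out 0.07 Å too long, which counts as a hit. On the bond to oxygen: the forecast of 1.30 Å for O9-H9 came out 0.11 Å too short, which counts as a hit. On where the saddle point lies along the path: the blind forecast that the transition state would be late holds: the transition state is late.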